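`[H]/N=[C:7](N(C)N)\[N:6]=[C:2](\C)[NH2:4]`

Which bonds among C7, N6, C2 and N4 have to be made and broken in `[H]/N=[C:7](N(C)N)\[N:6]=[C:2](\C)[NH2:4]>>[H]/N=[C:7](/N(C)N)[NH2:4].C[C:2]#[N:6]`?

A carbon-nitrogen bond forms, two carbon-nitrogen bonds break and a carbon-nitrogen double bond becomes a triple bond: this step and the other members of its class, steps that start from one molecule, taken from a public data set and computed anew, share this pattern of bonds. Of a structure only the changing bonds, and which of them have an atom in common, decide on membership; 9 non-hydrogen atoms is the largest member's size.

What does the single open-chain reactant carry at these atoms? C7 holds three nitrogens. One is a nitrogen with a hydrogen on it, joined to C7 by a double bond. The second bears a methyl group and an amino group. The third is N6, which has no hydrogen and stands between the two carbons, with a single bond to C7 and a double bond to C2. C2 bears a methyl group and N4, the nitrogen of an amino group with two hydrogens.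

Which label goes with which change? C7-N4 forms. C7-N6 breaks, and C2-N4 breaks as well. C2-N6 rises to a triple bond.

What is new at the end of the step? Two molecules now stand where one stood. In `[H]/N=[C:7](\[NH2:4])N(C)N`, C7 bears N4 as an amino group in the place that N6 held. The other molecule is acetonitrile, `C[C:2]#[N:6]`, in which N6 is a terminal nitrogen bound to C2 alone.

What do the reacting atoms form at the saddle point? C7, N6, C2 and N4 form a ring of four atoms there.

In this class one molecule passes through the saddle point; level, geometries and harmonic frequencies: B3LYP-D3(BJ)/def2-SVP, gas phase; both barriers count from the minimum at the reactant end of the path.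

The energy that vibrations keep at absolute zero, the zero-point energy, differs between starting point and saddle point: that difference is added to the electronic barrier.

This step's barrier goes from 78.7 kcal/mol in electronic energy to 76.5 kcal/mol with zero-point energy: by -2.2 kcal/mol.

Among 36 steps of this class the correction runs from -2.9 kcal/mol to -1.9 kcal/mol in four cases of five, with -2.2 kcal/mol as its median; the step told here lies inside that range.

With only the electronic barrier of a further step in hand: take off 2.2 kcal/mol, keep 0.7 kcal/mol as margin; at least four of five counted steps lay inside.

Here: 78.7 kcal/mol less 2.2 kcal/mol leaves 76.5 kcal/mol, against 76.5 kcal/mol computed: 0.0 kcal/mol apart, inside the margin.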